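A methylene group, a carbonyl group, a methyl group and a para-fluorophenyl group sit on or next to the reacting atoms of `O=C1CC[N+:8](=[CH2:9])[N-:2]1.C[C:3]#[C:1]c1ccc(F)cc1>>C[C:3]1=[C:1](c2ccc(F)cc2)[CH2:9][N:8]2CCC(=O)[N:2]21`.

As drawn, from left to right, this step is a 1,3-dipolar cycloaddition of an azomethine imine to an alkyne.

What is the molecule on the left that holds the two nitrogens? `[CH2:9]=[N+:8]1CCC(=O)[N-:2]1` is a five-membered ring of three carbons and two nitrogens. Ring nitrogen N8 bears the positive formal charge and a double bond to C9, a methylene carbon outside the ring. Its ring neighbour N2 bears the negative formal charge and is bonded to the carbonyl carbon.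

What does its partner bring? `C[C:3]#[C:1]c1ccc(F)cc1` has a triple bond, C1-C3. C3 carries the methyl group, and C1 carries the para-fluorophenyl group.

What stands on the product side? `CC1=C(c2ccc(F)cc2)CN2CCC(=O)N12` is a single molecule with no formal charges, made of two five-membered rings that share a nitrogen-nitrogen bond.

Which bonds are new? Two bonds form. C9-C1 forms between the methylene carbon and the carbon with the aryl group. N2-C3 forms between the negatively charged nitrogen and the carbon with the methyl group.

Which bonds are gone? As drawn, no pair of bonded atoms comes apart. C9-N8 drops to a single bond, and C1-C3 is a double bond on the product side. C9 is now a ring methylene between N8 and C1.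

A reaction energy is the difference between the separate, relaxed molecules of the two sides; all energies are electronic energies in the gas phase; the two levels differ in how the energy is computed, not in the structures: the geometries are those of B3LYP-D3(BJ)/def2-SVP.

This step's reaction energy reads -60.3 kcal/mol at B3LYP-D3(BJ)/def2-SVP and -58.1 kcal/mol at ωB97M-V/def2-TZVP: the reaction energy shifts by +2.2 kcal/mol.

Over 448 counted steps of this class, the shift has a median of +1.9 kcal/mol, eight of ten from +0.8 kcal/mol to +3.0 kcal/mol; this step, one of those counted, lies inside that span.

With a further step of this class in hand, the class's rule gives that step's reaction energy at ωB97M-V/def2-TZVP as the one at B3LYP-D3(BJ)/def2-SVP plus 1.9 kcal/mol; 1.1 kcal/mol is the margin (how far that span reaches from its median); the margin tells how well the one level can stand in for the other in this class, not how accurate either is; in this class the margin exceeds half of the median shift (1.1 kcal/mol against 1.9 kcal/mol): eight of ten counted steps shift the same way, by anything from +0.8 kcal/mol to +3.0 kcal/mol, so the rule gives the direction rather than the size.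

Applied to this step, the rule turns -60.3 kcal/mol into -58.4 kcal/mol (plus 1.9 kcal/mol), against -58.1 kcal/mol at ωB97M-V/def2-TZVP; the difference, 0.3 kcal/mol, is inside the margin; if the 1.9 kcal/mol is left out, the gap comes to 2.2 kcal/mol.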